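What sits on the reacting atoms of this step, `O=[C:9]1[CH2:1]/[C:2](=C/c2ccncc2)[O:4]1>>O=[C:9]=[CH2:1].C(c1ccncc1)=[C:2]=[O:4]`?

The step drawn here, read from left to right, is a [2+2] cycloreversion of a 4-alkylidene beta-lactone to two ketenes.

How is the reactant `O=[C:9]1[CH2:1]/[C:2](=C/c2ccncc2)[O:4]1` built? It holds a four-membered ring of C9, C1, C2 and O4. C9 bears a carbonyl oxygen outside the ring and is bonded to the ring oxygen O4 on one side and to C1 on the other, which makes it the carbonyl carbon of the lactone. C1 is a methylene carbon with two hydrogens and no other group, and it lies between C9 and C2.

What does C2 carry? It is bonded to C1 and O4 in the ring and carries a carbon-carbon double bond outside the ring. The other end of that double bond is a carbon with one hydrogen and a pyridine ring, attached through the ring carbon across from the pyridine nitrogen.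

Which bonds are lost? Two ring bonds break, C1-C2 and C9-O4, and these are opposite sides of the ring. The other two sides remain: C1-C9 rises to a double bond, and O4-C2 rises to a double bond.

What stands at the end? The four-membered ring is gone, and two open molecules take its place. In `[CH2:1]=[C:9]=O`, the parent ketene, C9 now bears double bonds to C1 and to its carbonyl oxygen. In `[O:4]=[C:2]=Cc1ccncc1`, C2 now bears double bonds to O4 and to the carbon that holds the pyridine ring.

The geometries come from B3LYP-D3(BJ)/def2-SVP; the barriers, electronic energies in the gas phase, count from the reactant at its lowest located minimum.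

At B3LYP-D3(BJ)/def2-SVP this step's barrier is 43.5 kcal/mol, at B3LYP-D3(BJ)/def2-TZVP 39.2 kcal/mol: a move by -4.3 kcal/mol.

Eight of ten of the 42 steps of its class computed alike show a move between -4.5 kcal/mol and -3.4 kcal/mol, with a median of -4.1 kcal/mol: this step lies inside that span.

Add the class's median to a barrier at B3LYP-D3(BJ)/def2-SVP: in eight of ten or more of these steps the sum lay within 0.7 kcal/mol of the barrier at B3LYP-D3(BJ)/def2-TZVP; on a next step of the class allow for as much.

For this step too the sum came within the allowance: 39.4 kcal/mol, 0.2 kcal/mol from its barrier at B3LYP-D3(BJ)/def2-TZVP; without the median added the miss is 4.3 kcal/mol; this step is one of the 42 steps counted.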